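`CC(=O)/[CH:2]=[N+:7](\C)[CH2-:9].N#CC[CH:3]=[CH2:1]`

The bonds that have to be made and altered here are C2-C1, C9-C3 and C1-C3, all labelled in the reaction `CC(=O)/[CH:2]=[N+:7](\C)[CH2-:9].N#CC[CH:3]=[CH2:1]>>CC(=O)[C@H:2]1[N:7](C)[CH2:9][C@H:3](CC#N)[CH2:1]1`. C2-C1 and C9-C3 form in the same step, and C1-C3 drops to a single bond. No sigma bond of either partner breaks. The left-hand partner, `[CH2-:9]/[N+:7](C)=[CH:2]/C(C)=O`, is an azomethine ylide, a chain of C2, N7 and C9 in which N7 carries the formal positive charge and C9, a methylene end, the formal negative charge. C2 bears an acetyl group and one hydrogen, and N7 bears a methyl group. The right-hand partner, `[CH2:1]=[CH:3]CC#N`, is a terminal alkene: C1 is the methylene end of the double bond, and C3 is the carbon that bears the cyanomethyl group. Each end of the ylide meets one alkene carbon, C2 being joined to C1 and C9 to C3. The product `CC(=O)[C@@H:2]1[CH2:1][C@@H:3](CC#N)[CH2:9][N:7]1C` is a pyrrolidine whose five ring atoms run C2, N7, C9, C3, C1 and back to C2. In it, C1 is the ring methylene between C2 and C3, and C9 is the ring methylene between N7 and C3. N7 has three single bonds and no formal charge, and C9 has no formal charge either. C2 and C3 are stereocentres in the drawn product. The cyano group and the acetyl carbonyl are the same on both sides of the arrow. The transition state of the step has the exo shape, with the acetyl carbonyl s-cis to the C2-N7 double bond. Each number in a solvent rests on single points at the gas-phase geometries, in electronic energy at B3LYP-D3(BJ)/def2-SVP, and is set against the gas phase; the barrier is counted from the complex of the two partners; up to 0.5 kcal/mol counts as about the same. The calculation finds a barrier of 6.0 kcal/mol in the gas phase. Acetonitrile raises the barrier by 1.4 kcal/mol in the conductor-like model and raises it by 1.2 kcal/mol in SMD. Toluene raises the barrier by 0.7 kcal/mol in the conductor-like model and raises it by 0.5 kcal/mol in SMD: the second counts as about the same as in the gas phase. In the conductor-like model the barrier comes out 0.7 kcal/mol higher in acetonitrile than in toluene. The charges are IAO charges. The labelled atoms are C1 and C3 of the alkene and C2, N7 and C9 of the ylide, and at them C2-C1 and C9-C3 form and C1-C3 drops to a single bond. The labelled atoms bear 0.15 e less charge, whatever its sign, at the transition state than at the reactant end of the path. Take 100 steps computed alike whose labelled atoms bear over 0.10 e less charge, signs aside, at the transition state: acetonitrile in the conductor-like model lowers the barrier in 31 of them, leaves it about the same in 36 and raises it in 33; this step is among the 33 with the higher barrier; in SMD acetonitrile raises this step's barrier.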